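`CC(C)/[CH:7]=[S+:2]/[O-:3].CN(C)C(=O)[CH:9]=[CH2:8]>>CC(C)[C@H:7]1[S:2][O:3][C@H:9](C(=O)N(C)C)[CH2:8]1`

`CC(C)/[CH:7]=[S+:2]/[O-:3].c1csc([CH:9]=[CH2:8])c1>>CC(C)[C@H:7]1[S:2][O:3][C@H:9](c2cccs2)[CH2:8]1`

The two reactions shown share their class: either one, taken from left to right as drawn, is a 1,3-dipolar cycloaddition of a sulfine (a thiocarbonyl oxide) to an alkene.

One group differs: C9 carries a dimethylcarbamoyl group in the dimethylcarbamoyl member and a 2-thienyl group in the 2-thienyl member. The left-hand side of each reaction holds two molecules. One is the same sulfine in both: C7 bears an isopropyl group and is double-bonded to S2, and S2 is bonded to O3, with a formal plus charge on S2 and a formal minus charge on O3. The other is the alkene, whose double bond C8-C9 joins the methylene end C8 to the substituted carbon C9. The right-hand side of each is one molecule, a five-membered ring running C7, S2, O3, C9, C8, with no formal charges. Two bonds are new there: C7-C8 forms, and O3-C9 forms. C7-S2 drops to a single bond, and C8-C9 drops to a single bond. No atom pair bonded on the left-hand side is separated on the right-hand side. On both sides the changed group is attached directly to C9, an atom whose bonds change. In the dimethylcarbamoyl member the attachment is through the carbonyl carbon; in the 2-thienyl member it is through the ring carbon next to the sulfur of the thienyl ring.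

At neither level is a structure relaxed again: reactants and products stand as optimised at B3LYP-D3(BJ)/def2-SVP; lower means more negative or less positive, and a lower member is named only where the two differ by more than 1.0 kcal/mol; what is compared throughout is the electronic reaction energy in the gas phase; right-hand side less left-hand side, taken between the separate, relaxed molecules of the two sides: that is either member's reaction energy.

The reaction energies at B3LYP/def2-SVP are -38.3 kcal/mol (the dimethylcarbamoyl member) and -32.6 kcal/mol (the 2-thienyl member), so that the dimethylcarbamoyl member lies 5.7 kcal/mol lower.

For the reaction energy at B3LYP-D3(BJ)/def2-SVP the calculation returns -47.5 kcal/mol for the dimethylcarbamoyl member and -42.0 kcal/mol for the 2-thienyl member; the dimethylcarbamoyl member's reaction energy is the lower of the two, by 5.5 kcal/mol.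

On paper, the 2-thienyl member's reaction forwards and the dimethylcarbamoyl member's backwards add up to an exchange, whose energy is the 2-thienyl member's reaction energy less the dimethylcarbamoyl member's.

On going from B3LYP/def2-SVP to B3LYP-D3(BJ)/def2-SVP the reaction energy of the dimethylcarbamoyl member shifts by -9.2 kcal/mol, the one of the 2-thienyl member by -9.4 kcal/mol; the difference was +5.7 kcal/mol and becomes +5.5 kcal/mol: a change of 0.2 kcal/mol.

In this class, where 480 pairs of 376 reactions are counted, the median shift of a reaction energy is 9.4 kcal/mol in size, the median change of a difference 0.5 kcal/mol; eight in ten differences change by 1.2 kcal/mol or less; 372 pairs can be ranked at B3LYP/def2-SVP, and at B3LYP-D3(BJ)/def2-SVP the ranking is unchanged in 347, reversed in none and lost, as too close, in 25; this pair is part of that count.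

On a further pair from this class, the difference at B3LYP-D3(BJ)/def2-SVP can be put equal to the one at B3LYP/def2-SVP, a rule that is off by 1.2 kcal/mol or less eight times out of ten; of the 372 ranked pairs the ranking survives in 347; one reaction energy alone shifts by 9.4 kcal/mol in the median, at least double the 0.5 kcal/mol of a difference; the 1.2 kcal/mol reflects how the differences scatter, not how accurate either level is.

Carried over unchanged, this pair's difference would be off by 0.2 kcal/mol, within the 1.2 kcal/mol allowed; the ranking is the same both times: the dimethylcarbamoyl member lies lower at B3LYP/def2-SVP and at B3LYP-D3(BJ)/def2-SVP.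

How often such an estimate holds was counted on some computed cases of the class; for further cases it may hold less often.

Oxidised sulfur needs a larger basis than def2-SVP. With the geometries unchanged, a better level, ωB97M-V/def2-TZVP, gives reaction energies of -38.2 kcal/mol for the dimethylcarbamoyl member and -34.4 kcal/mol for the 2-thienyl member.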